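`O=[c:5]1[o:7][n:9][c:6](-[c:3]2ccc(-c3ccccc3)s2)[o:1]1`

A five-membered ring of C5, O7, N9, C6 and O1 carries an exocyclic oxygen on C5. On C6 it carries a thiophene ring, bound through C3, the ring carbon next to sulfur, and the other carbon next to sulfur bears a phenyl group. The step as drawn is `O=[c:5]1[o:7][n:9][c:6](-[c:3]2ccc(-c3ccccc3)s2)[o:1]1>>O=[C:5]=[O:7].c1ccc(-c2cc[c:3]([N:9]=[C:6]=[O:1])s2)cc1`. The step drawn here, read from left to right, is a loss of carbon dioxide from a dioxazolone to an isocyanate (the Lossen type). As drawn, C3-N9 forms, while C3-C6, N9-O7 and C5-O1 break. On the right-hand side N9 stands on C3 and is doubly bonded to C6, with O1 doubly bonded to C6, and C5 departs with O7, now doubly bonded to it, and its exocyclic oxygen.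

From the structures one would expect N9-O7 to be the weakest link of the ring, a single bond between two electronegative atoms. The forecaster reasoned that the nitrogen would be electron deficient once it had lost its oxygen, and that the thienyl group should then migrate from C6 to N9. The forecaster expected this shift to lag behind the ring opening, so that C3-C6 would break behind N9-O7. It reasoned that the path would then run in two stages through one transition state, with the release of carbon dioxide completed before the carbon-to-nitrogen shift. The transition state should be central. The forecaster argued that breaking N9-O7 would cost energy before the rearrangement paid anything back, and that electron donation from the thienyl group should lower that cost.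

The bond orders are of Wiberg's kind, in the IAO basis and the charges are IAO charges. In what comes next, energies are given in electronic energy at B3LYP-D3(BJ)/def2-SVP in the gas phase, unless something else is named, and a barrier is counted from the minimum at the reactant end of the path. The four bonds to watch are C3-N9, C3-C6, N9-O7 and C5-O1, and at 1% of the stretch of the path in which the bonds change the electronic energy at B3LYP-D3(BJ)/def2-SVP in the gas phase is 10.3 kcal/mol above the minimum at the reactant end of the path, with C3-N9 at 2.37 Å (bond order 0.02), C3-C6 at 1.48 Å (1.03), N9-O7 at 1.47 Å (0.94), C5-O1 at 1.49 Å (0.86).

Where does the transition state lie? The transition state lies at 32% of the stretch of the path in which the bonds change. The climb to that point comes out as a 39.6 kcal/mol barrier in electronic energy above the minimum at the reactant end of the path at B3LYP-D3(BJ)/def2-SVP in the gas phase. Beside it stands a 43.5 kcal/mol barrier in electronic energy above the minimum at the reactant end of the path at ωB97M-V/def2-TZVP//B3LYP-D3(BJ)/def2-SVP in the gas phase. The blind forecast of 33.0 kcal/mol for the barrier in electronic energy above the minimum at the reactant end of the path at B3LYP-D3(BJ)/def2-SVP in the gas phase was 6.6 kcal/mol too low.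

Do the bonds change together or one after the other? Along the path N9-O7 changes before C3-N9, and along the path C5-O1 changes before C3-N9. For the pair N9-O7 and C3-C6, the blind forecast that N9-O7 would change before C3-C6 along the path holds: along the path N9-O7 changes before C3-C6. As to position, the forecast that the transition state would be central holds: judged by how far the bond changes have come, the transition state is central. The forecast that the path would run in two stages does not hold: the path has a single stage.

Then the bonds to read are C3-N9 and C3-C6, and at 98% of the stretch of the path in which the bonds change the electronic energy at B3LYP-D3(BJ)/def2-SVP in the gas phase is 13.9 kcal/mol below the minimum at the reactant end of the path, with C3-N9 at 1.43 Å (bond order 0.96), C3-C6 at 2.04 Å (0.09), N9-O7 at 2.74 Å (0.00), C5-O1 at 2.57 Å (0.01). The point at 98% of that stretch is not the path's end: its energy stands 29.7 kcal/mol above the minimum at the product end of the path. The step has a reaction energy of -43.6 kcal/mol in electronic energy between the minima at the two ends of the path at B3LYP-D3(BJ)/def2-SVP in the gas phase.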